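`c1cc([N+:8](=[CH2:2])[CH-:9][C:5]2=[C:3]([CH3:6])CCC2)co1`

Take the left-hand structure and start at the nitrogen. N8 carries a furan ring, a double bond to the methylene carbon C2 and a single bond to C9. Drawn this way, N8 bears a formal positive charge and C9 a formal negative charge. C9 is a carbon with one hydrogen, and its other neighbour is C5. C5 belongs to a ring and is joined by a double bond to C3, and on C3 sits the methyl group C6, which holds H6. The carbocycle in this molecule is a five-membered ring, and you will find it on both sides of the arrow. Here is the step as drawn: `c1cc([N+:8](=[CH2:2])[CH-:9][C:5]2=[C:3]([CH3:6])CCC2)co1>>c1cc([N:8]([CH3:2])/[CH:9]=[C:5]2/CCC[C:3]2=[CH2:6])co1`.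

What kind of step is this? The step drawn here, read from left to right, is a [1,6] shift of hydrogen from a methyl group, cis to the dipole on the far carbon of the vinyl group, to the methylene end of a vinyl azomethine ylide, giving an N-methyl-1-aminodiene.

Now read the arrow atom by atom. H6 sits on C6 on the left and on C2 on the right, so H6-C6 breaks and H6-C2 forms. Walk the chain from C2 through N8, C9, C5 and C3 to C6, and you count six atoms. The drawing shows other changes too: N8-C2 drops to a single bond, C3-C5 drops to a single bond, C5-C9 rises to a double bond and C6-C3 rises to a double bond. On the right you see no formal charges, and C2 is a methyl group on N8. The furan ring looks the same on both sides.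

You need two conventions for the walk along the path. Here the level is B3LYP-D3(BJ)/def2-SVP in the gas phase, energies are told in electronic energy and a barrier is measured from the minimum at the reactant end of the path, save where something else is named. The bond orders are of Wiberg's kind, in the IAO basis.

Start with H6 and its two carbons, C6 and C2. 2% of the way along the stretch of the path in which the bonds change, the electronic energy at B3LYP-D3(BJ)/def2-SVP in the gas phase lies 1.2 kcal/mol above the minimum at the reactant end of the path; H6-C2 measures 1.97 Å (bond order 0.09), H6-C6 measures 1.13 Å (0.85).

Where does the transition state lie? 37% of the stretch of the path in which the bonds change lies before the transition state. What do H6-C2 and H6-C6 look like there? 37% of the way along the stretch of the path in which the bonds change, the electronic energy at B3LYP-D3(BJ)/def2-SVP in the gas phase lies 3.9 kcal/mol above the minimum at the reactant end of the path; H6-C2 measures 1.54 Å (bond order 0.34), H6-C6 measures 1.27 Å (0.60).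

How high is that saddle point? The calculation gives a barrier of 3.9 kcal/mol in electronic energy above the minimum at the reactant end of the path at B3LYP-D3(BJ)/def2-SVP in the gas phase. Beside it stands a barrier of 7.0 kcal/mol in electronic energy above the minimum at the reactant end of the path at ωB97M-V/def2-TZVP//B3LYP-D3(BJ)/def2-SVP in the gas phase.

Is this transition state early or late? Early or late is judged here by the bond orders: on average the two forming and breaking bonds have come 33% of their way at the transition state (early under 40%, late over 60%), which makes it early; the place on the way, in per cent of the stretch, is a second measure. The path runs in one stage.

Now stay with H6-C2 and H6-C6 on the far side of the saddle point. 99% of the way along the stretch of the path in which the bonds change, the electronic energy at B3LYP-D3(BJ)/def2-SVP in the gas phase lies 19.5 kcal/mol below the minimum at the reactant end of the path; H6-C2 measures 1.10 Å (bond order 0.90), H6-C6 measures 2.03 Å (0.04). The path goes on beyond the point at 99% of that stretch: the energy there is still 5.4 kcal/mol above the minimum at the product end of the path. For the whole step, the calculation finds a reaction energy that comes to -24.9 kcal/mol in electronic energy between the minima at the two ends of the path at B3LYP-D3(BJ)/def2-SVP in the gas phase.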